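The bonds to be made and broken stand in the drawing: `CNC(=O)/[C:1](=[CH:8]/[CH:6]=[CH2:4])[CH:3]=[CH2:9]>>CNC(=O)[C:1]1=[CH:3][CH2:9][CH2:4][CH:6]=[CH:8]1`. Read along the open chain, the carbons run C4, C6, C8, C1, C3, C9. The double bonds sit at C4-C6, C8-C1 and C3-C9, with single bonds at C6-C8 and C1-C3 between them. One new bond has to be made: C4-C9 forms between the two methylene ends of the chain, and that closes a ring. Nothing breaks outright: no atom leaves and no hydrogen shifts. What gives way is the double-bond pattern. C4-C6 drops to a single bond, C8-C1 drops to a single bond, and C3-C9 drops to a single bond. C6-C8 rises to a double bond, and C1-C3 rises to a double bond. So the three double bonds of the chain become two double bonds and one new single bond.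

As drawn, C6 and C3 stand on the same side of the double bond C8-C1, and the amide group on C1 stands across from C6. The arms that carry C4 and C9 thus share one side of that bond, so a ring can close between them. The amide group itself stays whole, with its carbonyl and its methyl on nitrogen unchanged on both sides of the arrow. The product `CNC(=O)[C:1]1=[CH:3][CH2:9][CH2:4][CH:6]=[CH:8]1` is a ring of six carbons. Its double bonds are C6-C8 and C1-C3, joined through the single bond C8-C1, and C4 and C9 are now neighbouring methylene carbons. The amide group ends up on the double bond C1-C3.

How high is the pass to this ring?

Each number in a solvent rests on single points at the gas-phase geometries, in electronic energy at B3LYP-D3(BJ)/def2-SVP, and is set against the gas phase; the barrier is counted from the minimum at the reactant end of the path; up to 0.5 kcal/mol counts as about the same. The calculation finds for the closure of the open chain a barrier of 17.9 kcal/mol in the gas phase. With the conductor-like model, acetonitrile lowers the barrier by 0.3 kcal/mol; toluene lowers it by 0.2 kcal/mol: both count as about the same as in the gas phase. With SMD, acetonitrile lowers the barrier by 0.9 kcal/mol; toluene lowers it by 0.6 kcal/mol. The two continuum models part most for acetonitrile: SMD gives a barrier 0.6 kcal/mol lower than the conductor-like model. The charges are IAO charges. The labelled atoms are the chain carbons C1, C3, C4, C6, C8 and C9, and at them C4-C9 forms, C6-C8 and C1-C3 each rises to a double bond, and C4-C6, C8-C1 and C3-C9 each drops to a single bond. At the transition state the labelled atoms bear about as much charge, signs aside, as at the reactant end of the path. Of every 100 steps computed alike whose labelled atoms bear about as much charge, signs aside, at the transition state, acetonitrile in the conductor-like model lowers the barrier in 47, leaves it about the same in 35 and raises it in 18: this step is one of the 35 with about the same barrier; in SMD acetonitrile lowers this step's barrier.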